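How high is the barrier in this step, and which bonds change in it: `C1CN(S(=O)(c2[c:8]c(OC[CH:5]=[CH2:1])c(NC(c3n(C)nc(C(F)(F)F)c3)=O)cc2)=O)CC1>>O=S(c1ccc(NC(c2cc(nn2C)C(F)(F)F)=O)c2OC[CH:5][CH2:1][c:8]12)(=O)N1CCCC1`?

Let us begin with what the drawing tells us. C8 is a carbon of the benzene ring, and it bears no hydrogen. One of its ring neighbours carries the sulfonyl group with its pyrrolidine ring. The other neighbour carries the ether oxygen. That oxygen holds a methylene group, which is joined to C5, and C5 is double-bonded to C1, a methylene end. The amide nitrogen sits on the benzene ring too, next to the carbon with the ether oxygen.

In kind, the step is a six-membered ring closure by an aryl radical on an allyl group.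

Now list the changes in the drawing. C1-C8 forms, and this new bond closes the ring. C1-C5 turns into a single bond. In the product, C5 carries one hydrogen and is bonded to C1 and to the methylene group.

That leaves some open questions. How far apart are C1 and C8 at the saddle? How long is C1-C5 there? How high does the barrier lie, and where does the step end?

The transition state has C1-C8 of length 2.34 Å at the transition state, together with a C1-C5 separation of 1.35 Å at the saddle point. Set those beside a C1-C5 distance of 1.32 Å in the path's first minimum and a C1-C5 distance of 1.48 Å at the product end. For the new bond, the optimised structure has C1-C8 measuring 1.52 Å at the path's product end.

Now for the energies: barriers start from the minimum at the start of the path, in gas-phase electronic energy. The origin of energies and structures is OrbMol v2 (a neural network potential). So how large is the barrier? The calculated step has a barrier that comes to 4.7 kcal/mol. And where does the step end? The calculation returns a reaction energy that comes to -37.0 kcal/mol from start to end of the path. The path was followed from a single initial conformer. The potential mimics ωB97M-V in def2-TZVPD.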